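Look at the reactant as it is drawn, `C[C:1]1=[CH:2][C:4](=O)[CH:7]=N1`. You see a ring of five atoms: a nitrogen, the carbon C1 that carries a methyl group, then C2 with its hydrogen, then the carbonyl carbon C4 with its oxygen, then C7, which bears a hydrogen and is double bonded to the nitrogen. So C7 sits between the carbonyl carbon and the nitrogen, and C1 sits on the other side of that same nitrogen.

Now the product, `C[C:1]1([CH:2]=[C:4]=O)N=[CH:7]1`. What is left of the ring? Three atoms: C1, the nitrogen and C7. The methyl group is still on C1, and C1 now also carries a side chain made of C2, C4 and the oxygen, drawn with two double bonds in a row. Reading one drawing against the other gives you the bond changes. C1-C7 forms. C4-C7 breaks. C4-C2 rises to a double bond, and C1-C2 drops to a single bond. The reacting atoms C1, C2, C4 and C7 make up a ring of four atoms at the transition state.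

What would you say about this step with nothing but the drawings? A forecaster tried just that. The forecaster reasoned that the product gives up the conjugation of the larger ring for a small ring and a cumulated chain. It reasoned that the reaction should therefore cost energy, and that the transition state should lie late. The forecaster pictured the carbonyl group as a relay that would take up the electrons of C4-C7, so it expected that bond to let go before C1-C7 closes. It expected a path in two stages, an opening and then a closure. With no group at hand to ease the cost, the forecaster expected a high barrier and put a number to it.

Now walk along the path yourself. Two conventions come before any number. For the energies, the level is B3LYP-D3(BJ)/def2-SVP in the gas phase and the energies are given in electronic energy, unless something else is named; a barrier is counted from the minimum at the reactant end of the path. For the bonds, by bond order is meant the Wiberg bond order in the IAO basis, by charge the IAO charge.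

Keep your eye on C7 and its two partners, C4 on one side and C1 on the other. Where do they stand in the opening part of the stretch? 26% into the stretch of the path in which the bonds change, the electronic energy at B3LYP-D3(BJ)/def2-SVP in the gas phase stands at 43.4 kcal/mol above the minimum at the reactant end of the path; C1-C7 is 2.01 Å long (bond order 0.07), C4-C7 is 1.88 Å long (0.72).

Go on to the top of the profile and ask the same of the same two bonds. 66% into that stretch the energy stands at 73.2 kcal/mol; C1-C7 is 1.74 Å long (bond order 0.56), C4-C7 is 2.16 Å long (0.29).

How high is the top, then? The path's own level yields a barrier of 73.2 kcal/mol in electronic energy above the minimum at the reactant end of the path at B3LYP-D3(BJ)/def2-SVP in the gas phase. A second level on the same geometry returns a barrier of 73.0 kcal/mol in electronic energy above the minimum at the reactant end of the path at ωB97M-V/def2-TZVP//B3LYP-D3(BJ)/def2-SVP in the gas phase. As for the height, the blind forecast of 40.0 kcal/mol for the barrier in electronic energy above the minimum at the reactant end of the path at B3LYP-D3(BJ)/def2-SVP in the gas phase came out 33.2 kcal/mol too low.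

Where on the path does the saddle point fall? The blind forecast that the transition state would be late holds: judged by how far the bond changes have come, the transition state is late.

Which of the two bonds at C7 goes ahead of the other? On the sequence: the forecast that C4-C7 would change before C1-C7 along the path has the numbers leaning for it: they put C4-C7 ahead, though not by enough on every measure for a firm call.

And does the path split into parts? The forecast that the path would run in two stages does not hold: along the path the bonds change in one stage.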